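In `COC(=O)CC[C:5](C)=[O+:2][BH-:8](C)C>>COC(=O)CC[C@@H:5](C)[O:2][B:8](C)C`, the bond to be made is H8-C5 and the bond to be broken is B8-H8. As drawn, from left to right, this step is a hydride shift from boron to carbon in the Lewis adduct of a borane and a carbonyl compound. The reactant is a single molecule with two formal charges: O2 carries the positive charge, B8 carries the negative charge, and the molecule is neutral overall. B8 has four neighbours: O2, H8 and two methyl groups. O2 has two neighbours, C5 through a double bond and B8 through a single bond. C5 has three neighbours: O2, a methyl group and a chain of two methylene groups. That chain ends in a methyl ester group, which carries no formal charge and has no bond on the list of changes. C5 bears no hydrogen in the reactant, and H8 is the one hydrogen on boron. The named atoms form an open chain, C5, O2, B8 and H8 in that sequence, with the two ends of the chain being the atoms that become bonded. In the same step B8-H8 breaks and H8-C5 forms, and C5-O2 drops to a single bond. B8-O2 is drawn as a single bond on both sides of the reaction. The product has H8-C5 as its new bond. C5 now bears four different groups, namely the former H8, O2, the methyl group and the ester-bearing chain, and it is drawn as a stereocentre of defined configuration. The formal charges on O2 and B8 are gone, O2 links C5 to B8, and B8 now has three neighbours, O2 and the two methyl groups.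

Counted from the reactant at its lowest located minimum; in this class one molecule passes through the saddle point; all at B3LYP-D3(BJ)/def2-SVP in the gas phase, the geometries and harmonic frequencies too. Zero-point energy is what a molecule's vibrations keep at absolute zero; a barrier takes in its change from starting point to saddle point. In electronic energy 14.9 kcal/mol, with zero-point energy 14.5 kcal/mol: this reaction's correction comes to -0.4 kcal/mol. Over 177 counted reactions of the class: a median of -0.9 kcal/mol, -1.2 kcal/mol to -0.7 kcal/mol for four in five. For a further reaction of the class: its electronic barrier less 0.9 kcal/mol, margin 0.3 kcal/mol: enough in at least four of five counted reactions. Here: 14.9 kcal/mol less 0.9 kcal/mol leaves 14.0 kcal/mol, against 14.5 kcal/mol computed: 0.5 kcal/mol apart, outside the margin.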